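Formyl member: `C[c:1]1[n:6][n:7][cH:3][n:10][n:2]1.C[C:9](C=O)=[CH2:4]>>C[C@:1]12[N:6]=[N:7][C@H:3]([N:10]=[N:2]1)[CH2:4][C@:9]2(C)C=O`

Methyl member: `C[c:1]1[n:6][n:7][cH:3][n:10][n:2]1.C[C:9](C)=[CH2:4]>>C[C@:1]12[N:6]=[N:7][C@H:3]([N:10]=[N:2]1)[CH2:4][C:9]2(C)C`

Taken from left to right as drawn, each of the two reactions is a Diels-Alder reaction of an azine with an alkene or allene.

Same in both members: the left-hand side starts from a six-membered azine ring, atoms in order C1, N6, N7, C3, N10, N2, with a methyl group on C1 and a hydrogen on C3. Its partner is an alkene, C9 double-bonded to the methylene carbon C4, with a methyl group on C9. The right-hand side is a single bicyclic molecule: C1 and C3 are the bridgeheads, joined by three two-atom bridges, N6 and N7, N2 and N10, C9 and C4.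

New on the right: C1-C9 forms and C3-C4 forms. As drawn, no bond breaks. C9-C4 drops to a single bond. In the ring, C1-N2, C1-N6, N7-C3 and N10-C3 each drops to a single bond, while N2-N10 and N6-N7 each rises to a double bond.

The one change between the members is the other group on C9: a formyl group in the formyl member, a methyl group in the methyl member. It sits directly on C9, an atom whose bonds change, on the left-hand side and on the right-hand side.

The four numbers rest on the structures optimised at B3LYP-D3(BJ)/def2-SVP; both reaction energies are defined alike: the difference between the separate, relaxed molecules of the two sides, with the left-hand side subtracted; which member has the lower, that is the more negative, reaction energy is said only for differences above 1.0 kcal/mol; only the level changes; the reaction energies stay electronic and in the gas phase.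

The formyl member has a reaction energy of -17.1 kcal/mol at M06-2X/def2-TZVP, the methyl member one of -21.1 kcal/mol: the methyl member is lower in reaction energy by 4.0 kcal/mol.

The reaction energies at ωB97M-V/def2-TZVP are -19.7 kcal/mol (the formyl member) and -23.6 kcal/mol (the methyl member): the methyl member is lower in reaction energy by 3.9 kcal/mol.

Subtracting the formyl member's reaction energy from the methyl member's gives the energy of a formal exchange: the methyl member's reaction forwards, the formyl member's backwards.

As the level changes, the formyl member's reaction energy shifts by -2.6 kcal/mol, the methyl member's by -2.5 kcal/mol; that takes the difference from -4.0 kcal/mol to -3.9 kcal/mol: a change of 0.1 kcal/mol.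

Within the class (319 counted pairs from 277 reactions), this change of level shifts a reaction energy by 2.9 kcal/mol and the difference within a pair by 0.3 kcal/mol, median sizes; in eight pairs out of ten the difference changes by at most 0.7 kcal/mol; for the 234 pairs that can be ranked at M06-2X/def2-TZVP, the ranking at ωB97M-V/def2-TZVP is the same in 206, reversed in none and too close to call in 28; the pairs counted for the class include this pair.

If a further pair from the class is to be judged, no correction is applied: the difference at M06-2X/def2-TZVP is taken over at ωB97M-V/def2-TZVP, and eight times out of ten that misses by 0.7 kcal/mol or less; the ranking is kept in 206 of 234 ranked pairs; one reaction energy alone shifts by 2.9 kcal/mol in the median, at least double the 0.3 kcal/mol of a difference; agreement between the two settings is counted; the accuracy of either level is a separate matter.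

The rule, applied to this pair, misses by 0.1 kcal/mol, within the 0.7 kcal/mol allowed; the methyl member stays the lower member, at M06-2X/def2-TZVP and at ωB97M-V/def2-TZVP.

How often such an estimate holds was counted on some computed cases of the class; for further cases it may hold less often.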